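`[N-:5]=[N+:9]=[O:7].CC(C)O[CH:1]=[CH2:6]>>CC(C)O[C@@H:1]1[N:5]=[N:9][O:7][CH2:6]1`

`[N-:5]=[N+:9]=[O:7].C1CC1[CH:1]=[CH2:6]>>C1CC1[C@@H:1]1[N:5]=[N:9][O:7][CH2:6]1`

The pair shown is made of two reactions of a single class: each time, from left to right as drawn, a 1,3-dipolar cycloaddition of nitrous oxide to an alkene.

What stays the same in both the isopropoxy member and the cyclopropyl member is the left-hand side's nitrous oxide, its chain running N5, N9, O7, and an alkene partner whose double bond joins C1 and C6, with C6 a bare methylene end. The right-hand side of each reaction is one molecule with a new ring of five atoms: C1, N5, N9, O7, C6. That molecule has two bonds the left-hand side lacks: O7-C6 and N5-C1. C6-C1 drops to a single bond. O7-N9 drops to a single bond. The one group changed sits directly on C1, an atom whose bonds change: the isopropoxy member has an isopropoxy group there, attached through its oxygen, and the cyclopropyl member a cyclopropyl group, attached through one of its three carbons. On the left-hand side C1 is the alkene carbon bearing that group; on the right-hand side it is the ring carbon bearing that group and the new bond to N5.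

One definition serves both members: right-hand side less left-hand side, taken between the separate, relaxed molecules of the two sides; the level B3LYP-D3(BJ)/def2-SVP and electronic energy are common to the four reaction energies; the four numbers rest on the structures optimised in the gas phase; two reaction energies within 1.0 kcal/mol of each other are too close to call; otherwise the more negative one is named as the lower.

The isopropoxy member has a reaction energy of -5.2 kcal/mol in the gas phase, the cyclopropyl member one of -6.8 kcal/mol; the two differ by 1.6 kcal/mol, with the cyclopropyl member the lower.

In a conductor-like polarizable continuum model of toluene the reaction energy of the isopropoxy member is -6.1 kcal/mol and that of the cyclopropyl member -7.8 kcal/mol; the difference comes to 1.7 kcal/mol, and the lower value belongs to the cyclopropyl member.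

Run the cyclopropyl member's reaction forwards and the isopropoxy member's backwards, on paper: the energy of that exchange is the cyclopropyl member's reaction energy less the isopropoxy member's.

Putting the conductor-like model of toluene in place of the gas phase shifts the isopropoxy member's reaction energy by -0.9 kcal/mol and the cyclopropyl member's by -1.0 kcal/mol; that takes the difference from -1.6 kcal/mol to -1.7 kcal/mol: a change of 0.1 kcal/mol.

From 211 reactions of this class 242 pairs were formed and counted: a pair's difference changes by a median of 0.3 kcal/mol, against 1.0 kcal/mol for a reaction energy alone, both as sizes; in eight pairs out of ten the change is 0.6 kcal/mol or less; ranking is possible in the gas phase for 177 pairs: in the conductor-like model of toluene the ranking comes out the same in 166, opposite in none, too close to call in 11; the pairs counted for the class include this pair.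

For one more pair from the class, take the difference as it stands in the gas phase and use that value in the conductor-like model of toluene: eight pairs out of ten stay within 0.6 kcal/mol; the lower member stays the lower in 166 of 177 pairs that can be ranked; for a single reaction energy the median shift is 1.0 kcal/mol: at least twice a difference's 0.3 kcal/mol; agreement between the two settings is counted; the accuracy of the continuum model is a separate matter.

Carried over unchanged, this pair's difference would be off by 0.1 kcal/mol, within the 0.6 kcal/mol allowed; and the cyclopropyl member keeps the lower reaction energy from the gas phase to the conductor-like model of toluene.

How often such an estimate holds was counted on some computed cases of the class; for further cases it may hold less often.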